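`[H]/[N:1]=[C:9](/C)N.[H]/N=[C:6](/N)[N:2](C)C`

Which bonds among C6, C9, N1 and N2 have to be made and broken in `[H]/[N:1]=[C:9](/C)N.[H]/N=[C:6](/N)[N:2](C)C>>[H]/N=[C:6](/N)[C:9](C)(N)[NH:1][N:2](C)C`? A class here gathers steps in which the same bonds change; in this step a carbon-carbon bond forms, a nitrogen-nitrogen bond forms, a carbon-nitrogen bond breaks and a carbon-nitrogen double bond becomes a single bond; its fellow members are steps that start from two molecules, from a public data set, recomputed here. Of a structure only the changing bonds, and which of them have an atom in common, decide on membership; 10 non-hydrogen atoms is the largest member's size.

What is the molecule that holds C9? It is an amidine. Its central carbon C9 carries a methyl group and an amino group, and a double bond joins C9 to N1, which bears one hydrogen.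

And the molecule that holds C6? It is a guanidine. Its central carbon C6 carries an imino group and an amino group, and a single bond joins C6 to N2, the nitrogen of a dimethylamino group.

Where do the new bonds run? C6-C9 forms between the two central carbons. N2-N1 forms between the dimethylamino nitrogen and the nitrogen of the amidine's double bond. N2-C6 breaks. C9-N1 drops to a single bond.

How are the reacting atoms connected at the saddle point? There C6, C9, N1 and N2 form a ring of four atoms, with C9 between C6 and N1, and N2 between N1 and C6.

What does each reacting atom bear in the product? C9 now bears C6, N1, the methyl group and the amino group. C6 bears C9 in the place of N2, beside its imino and amino groups. N1 bears C9, N2 and one hydrogen. N2 bears N1 and the two methyl groups.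

In this class two molecules meet at the saddle point; level, geometries and harmonic frequencies: B3LYP-D3(BJ)/def2-SVP, gas phase; both barriers count from the separated molecules. The zero-point energy is the vibrational energy left at absolute zero; the saddle point's share less the starting point's is added to the electronic barrier. In electronic energy the barrier is 86.5 kcal/mol, with zero-point energy 86.4 kcal/mol: this step's correction comes to -0.1 kcal/mol. 44 of this class's steps give a median correction of +0.7 kcal/mol; their middle four fifths span 0.0 kcal/mol to +1.3 kcal/mol; the step told here lies under that range. To estimate a further step of this class, add 0.7 kcal/mol to its electronic barrier and expect to be within 0.7 kcal/mol, as for at least four in five counted steps. Applied here the rule yields 87.2 kcal/mol, the calculation 86.4 kcal/mol; that leaves 0.8 kcal/mol, which is outside the margin.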